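`CN(C)C(=O)[C:4]1=[CH:3][CH:5]=[CH:9][C@:1]1(C)[CH:2]=O`

A: Start with the drawing. On C1 sit a methyl group and the formyl carbon C2. The neighbouring ring atom C4 carries the dimethylamide group, and C3, C5 and C9 each carry one hydrogen. The ring of the reactant has five atoms, all carbon. Here is the step as drawn: `CN(C)C(=O)[C:4]1=[CH:3][CH:5]=[CH:9][C@:1]1(C)[CH:2]=O>>CN(C)C(=O)[C@@:4]1([CH:2]=O)[CH:3]=[CH:5][CH:9]=[C:1]1C`

B: What has to change in the bonds?

A: C2-C4 forms and C2-C1 breaks. In the drawing, C1-C9 and C3-C5 rise to double bonds, and C4-C3 and C5-C9 drop to single bonds. On the right, C4 carries both the formyl carbon C2 and the dimethylamide group, and C1 keeps its methyl group.

A: As drawn, from left to right, this step is a [1,5]-sigmatropic shift of an acyl group around a cyclopentadiene ring.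

B: What would one expect from the structures alone?

A: The forecaster pictured C2 passing from C1 to C4 through a single bridged transition state, with no intermediate. It expected C2 to be partly bonded to both ring carbons and roughly midway between them. A transition state like that should be central along the path. The forecaster assumed that both bonds would change together as one concerted motion, on a path of a single stage.

B: And the height of the barrier?

A: The forecaster reasoned that the carbonyl carbon could accept electron density from the diene, so the barrier should stay below what a methyl or a hydrogen would require.

B: Then to the calculation. On what footing do its numbers stand?

A: The setting, unless another is named: electronic energy, B3LYP-D3(BJ)/def2-SVP, the gas phase, with a barrier measured from the minimum at the reactant end of the path. Charges are IAO charges and bond orders are Wiberg bond orders in the IAO basis.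

B: Where does the transition state lie?

A: The transition state comes at 48% of the stretch of the path in which the bonds change.

B: And what do C2-C4 and C2-C1 look like at that point?

A: Look at C2: the point at 48% of the stretch of the path in which the bonds change has an electronic energy at B3LYP-D3(BJ)/def2-SVP in the gas phase of 21.2 kcal/mol above the minimum at the reactant end of the path, with 1.96 Å for C2-C4 (bond order 0.38), 1.99 Å for C2-C1 (0.35). The blind forecast that the transition state would be central holds: at the transition state the two forming and breaking bonds stand, on average, at 52% of their change in bond order; under 40% counts as early and over 60% as late, so it is central; the per cent of the stretch measures something else, the place on the way.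

B: How high is that saddle point?

A: The barrier comes out as a barrier of 23.6 kcal/mol at ωB97M-V/def2-TZVP//B3LYP-D3(BJ)/def2-SVP in the gas phase, in electronic energy, above the minimum at the reactant end of the path. Beside it stands a barrier of 21.2 kcal/mol at B3LYP-D3(BJ)/def2-SVP in the gas phase, in electronic energy, above the minimum at the reactant end of the path. The blind forecast of 22.0 kcal/mol for the barrier in electronic energy above the minimum at the reactant end of the path at B3LYP-D3(BJ)/def2-SVP in the gas phase proved 0.8 kcal/mol too high, which counts as a hit.

B: Do C2-C1 and C2-C4 change together or one after the other?

A: The blind forecast that the two bonds would change together along the path has the numbers leaning against it: they put the breaking of C2-C1 ahead, though not by enough on every measure for a firm call. Each bond has its own mark: C2-C4 has made half of its change by 53% of the stretch of the path in which the bonds change, and C2-C1 has made half of its change by 42% of that stretch.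

B: And the path as a whole?

A: The blind forecast that the path would run in one stage holds: along the path the bonds change in one stage.

B: Take me on to C2-C1 and C2-C4 beyond the saddle point.

A: For those two bonds, the point at 77% of the stretch of the path in which the bonds change has an electronic energy at B3LYP-D3(BJ)/def2-SVP in the gas phase of 12.7 kcal/mol above the minimum at the reactant end of the path, with 1.67 Å for C2-C4 (bond order 0.75), 2.22 Å for C2-C1 (0.09). At 77% of that stretch the path is not yet at its end: the energy there lies 10.7 kcal/mol above the minimum at the product end of the path. The step carries a 2.0 kcal/mol reaction energy at B3LYP-D3(BJ)/def2-SVP in the gas phase, in electronic energy, between the minima at the two ends of the path.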